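`FC(F)[C:9](=[CH2:7])[N-:1][N+:3]#[C:8]c1ccccc1>>FC(F)[C:9]1=[N:1][N:3]=[C:8](c2ccccc2)[CH2:7]1`

`CC(C)[C:9](=[CH2:7])[N-:1][N+:3]#[C:8]c1ccccc1>>CC(C)[C:9]1=[N:1][N:3]=[C:8](c2ccccc2)[CH2:7]1`

Each of the two reactions drawn here, read from left to right, is a 1,5-electrocyclisation of an N-vinyl nitrile imine.

The single change between the two structures is the group on C9: a difluoromethyl group in the difluoromethyl member, an isopropyl group in the isopropyl member. Everything else in the two drawings is identical. Each reactant is an open chain. The methylene carbon C7 is double-bonded to C9, and C9 is bonded to N1, which carries the formal negative charge. N1 is bonded to N3, which carries the formal positive charge, and N3 is triple-bonded to C8, which bears a phenyl ring.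

Both members have the same bond changes as drawn. C8-C7 forms and closes the ring, and no bond breaks. C9-C7 drops to a single bond, N1-C9 rises to a double bond, and C8-N3 drops from a triple to a double bond. The varied group sits on C9, which gains no new bond of its own but is directly bonded to C7, one end of the new bond. Each product is a neutral five-membered ring of three carbons and two nitrogens. C7 is its methylene, C9 keeps the varied group, and C8 keeps the phenyl ring.

All barriers here are electronic energies from one level, B3LYP-D3(BJ)/def2-SVP; no structure is optimised anew in the solvent model: the geometries are the gas-phase ones; at 1.0 kcal/mol or less a gap counts as too close to call; for either member a barrier is the height above the reactant at its lowest located minimum.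

In the gas phase, the difluoromethyl member has a barrier of 18.2 kcal/mol and the isopropyl member one of 17.2 kcal/mol: the two lie 1.0 kcal/mol apart, too close to call.

The difluoromethyl member comes to a barrier of 17.7 kcal/mol in a conductor-like polarizable continuum model of acetonitrile, the isopropyl member to one of 16.6 kcal/mol; the gap is 1.1 kcal/mol, and the lower barrier is the isopropyl member's.

The difluoromethyl member's barrier moves by -0.5 kcal/mol from the gas phase to the conductor-like model of acetonitrile, the isopropyl member's by -0.6 kcal/mol: the gap (the isopropyl member's barrier less the difluoromethyl member's) goes from -1.0 kcal/mol to -1.1 kcal/mol and so moves by 0.1 kcal/mol.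

With 86 pairs of 59 reactions of this class counted, a single barrier moves by a median of 0.5 kcal/mol, the gap of a pair by a median of 0.4 kcal/mol, signs left aside; eight of ten gaps stay within 0.7 kcal/mol; the order that is called in the gas phase, in 41 pairs, stands in the conductor-like model of acetonitrile in 29, is turned round in none and is too close to call in 12; this pair is one of those counted.

Turning to a further pair of the class, the gap in the conductor-like model of acetonitrile is estimated as the gap in the gas phase, plus or minus 0.7 kcal/mol in eight cases of ten; a barrier by itself moves by 0.5 kcal/mol in the median, more than a gap (0.4 kcal/mol) but less than twice as far; the 0.7 kcal/mol comes from the spread of the gaps' moves and says nothing of the error of the continuum model.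

With 0.1 kcal/mol, the move of this pair's gap lies within the allowance of 0.7 kcal/mol; and an order that cannot be called in the gas phase is called in the conductor-like model of acetonitrile: the lower barrier is the isopropyl member's.

How often such an estimate holds was counted on some computed cases of the class; for further cases it may hold less often.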